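On seeing `[H]/N=[C:2]1/C[N:7]1O` beside `[H][H]`, the forecaster thought of a hydrogenolysis in which dihydrogen would add across one bond of the small ring. The drawn structures give the bookkeeping. In the reactant, C2 and N7 belong to a three-membered ring; C2 also carries the exocyclic imine nitrogen, and N7 carries a hydroxyl group. In the product `[H]/N=[CH:2]\C[NH:7]O` the ring is open. N7-C2 breaks and Ha-Hb breaks, while C2-Ha forms and N7-Hb forms. At the saddle point the reacting atoms make up a ring of four atoms.

The forecaster reasoned that a four-centre addition of dihydrogen to a single bond would be electronically unfavourable and should carry a very high barrier in the ordinary case. It expected three things to bring that cost down here. Opening the small ring should release energy. The forecaster pictured C2 as a centre that could turn electrophilic as N7 departs. It thought that N7 could take up Hb as a proton through its lone pair, and that Ha would go to C2 as a hydride. Weighing this help against the intrinsic cost of splitting dihydrogen, the forecaster judged that the barrier would come out below the ordinary range yet remain high.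

On the geometry, the forecaster argued that the dihydrogen bond would have to be stretched noticeably before any new bonding could set in, because it thought of that bond as strong and nonpolar. The contact between N7 and Hb was expected to be long compared with the product's bond but clearly developing. The forecaster assumed a release of energy overall, and it reasoned that this would speak against a late transition state. Against that it set the expected stretch of dihydrogen and the only partial formation of the new bonds, and it judged that the transition state would be central.

Bond orders (Wiberg, IAO basis) and IAO charges are ours, at B3LYP-D3(BJ)/def2-SVP on the geometries of the RGD1 data set. The saddle point and the energies are that set's own: electronic energies at B3LYP-D3/TZVP in the gas phase, each side as the set optimised it, each molecule on its own. The set assigned the saddle point to this reaction with a trained classifier, and it reports no path followed from it at a DFT level.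

The geometry of the saddle point comes before the energies. Between the two hydrogen atoms the optimised structure has an Ha-Hb distance of 0.86 Å at the transition state. For this bond, the forecast of 1.00 Å for Ha-Hb was 0.14 Å too long, which counts as a hit. The contact from nitrogen to hydrogen appears as an N7-Hb distance of 1.60 Å. The forecast of 1.35 Å for N7-Hb was 0.25 Å too short. The other two sides of the four-membered arrangement are a C2-Ha distance of 1.72 Å and an N7-C2 distance of 2.64 Å.

Bond orders describe the same picture in another currency. For the two bonds that break, the bond order of N7-C2 at the transition state, 0.22, is smaller than that of Ha-Hb, 0.63. For the two that form, the bond order of C2-Ha at the transition state, 0.25, and that of N7-Hb, 0.28, are about the same. Expressed as shares of each bond's change between reactant and product, N7-C2 has made 71% of its change in bond order at the transition state, and Ha-Hb has made 37% of its change in bond order. On the forming side, C2-Ha has made 28% of its change in bond order, and N7-Hb has made 31% of its change in bond order. The ring bond stands apart in these shares: at the transition state, N7-C2 is further along than Ha-Hb. These statements compare numbers belonging to one structure, and they are silent on anything that lies between the three structures. Averaged, the four forming and breaking bonds have made 42% of their change in bond order on average at the transition state. As to where the saddle point lies between the two sides, the blind forecast that the transition state would be central holds: the saddle point is central.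

The energies complete the account. The data set assigns the step a reaction energy of -51.8 kcal/mol. For the back reaction it implies a reverse barrier of 83.7 kcal/mol above the product. In the forward direction the saddle point corresponds to a 31.9 kcal/mol barrier above the separate reactants. Set against that figure, the blind forecast of 60.0 kcal/mol for the barrier was 28.1 kcal/mol too high.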